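Which groups sit on or next to the reacting atoms of `COC(=O)c1cccc([C:2]#[N+:1][S-:6])c1.CO[CH:3]=[CH2:8]>>COC(=O)c1cccc([C:2]2=[N:1][S:6][CH2:8][C@@H:3]2OC)c1`?

On the left stands the nitrile sulfide `COC(=O)c1cccc([C:2]#[N+:1][S-:6])c1`. Its three reacting atoms form a chain that runs C2, N1, S6. C2 carries a benzene ring, and that ring bears a methyl ester group in the meta position to C2: one further ring carbon lies between the carbon that holds C2 and the carbon that holds the ester group. N1 carries the formal positive charge. S6 carries the formal negative charge and stands at the open end of the chain, with nothing else on it.

And the other partner? `[CH2:8]=[CH:3]OC` is methyl vinyl ether. C3 carries a methoxy group and one hydrogen. C8 is a methylene end with its two hydrogens, and a double bond joins C3 to C8. The oxygen of the methoxy group therefore stands directly on a reacting atom. Of all the reacting atoms, C3 and C8 are the two that carry hydrogen.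

What does the drawn product hold? In `COC(=O)c1cccc([C:2]2=[N:1][S:6][CH2:8][C@@H:3]2OC)c1` a new five-membered ring stands beside the benzene ring. Going round the new ring, its members are C2, N1, S6, C8 and C3. The benzene ring, its ester group and the methoxy group all reappear unchanged, the methoxy group still on C3. C3 is drawn as a stereocentre in the product, with its one hydrogen and its methoxy group.

What kind of step is this?

The step drawn here, read from left to right, is a 1,3-dipolar cycloaddition of a nitrile sulfide to an alkene.

Which bonds change, and between which atoms? Two bonds form, and none breaks. C2-C3 forms, a new bond from the carbon that holds the benzene ring to the carbon that holds the methoxy group. S6-C8 forms, a new bond from the sulfur end of the chain to the methylene end. C3-C8 drops to a single bond. C2-N1 is drawn as a triple bond on the left and as a double bond on the right. The formal charges on N1 and S6 are gone in the product, which is drawn neutral throughout.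

At B3LYP-D3(BJ)/def2-SVP in the gas phase: electronic energies, counted from the complex of the two partners; a bond's progress is the share made of its change in Wiberg bond order between the path's two ends. This step's barrier is 16.5 kcal/mol and its reaction energy -31.5 kcal/mol. The saddle point has C2-C3 at 2.19 Å (bond order 0.32) and S6-C8 at 2.66 Å (bond order 0.30).

There the two forming bonds have come 32% of their way on the mean; in its class, 410 steps computed alike, the median is 27% and eight of ten lie between 22% and 32%: this step lies at the upper edge of that span, within a point of its end. Of these steps the half with a reaction energy of -33.6 kcal/mol or under has its saddle points at a median of 26%, the other half at 29%: in this class the bonds have come less far at the saddle points of the more downhill steps; this step is of the less downhill half. Its class beside two others computed alike, in the order of their median reaction energies; each gives that median and the median of how far the bonds have come at the saddle points: this step's own class, 410 steps: -33.6 kcal/mol, 27%; 251 steps of the kind a [2+2] cycloaddition of two ketenes to a 4-alkylidene beta-lactone (the diketene type): -30.8 kcal/mol, 33%; 67 steps of the kind a [1,7]-sigmatropic hydrogen shift: -3.7 kcal/mol, 49%. Within 5 points of the median of this step's class: there lie eight of ten or more of its steps, and so much a next step of the class has to allow for; less far the more downhill that next step is. With the geometries unchanged, a better level, ωB97M-V/def2-TZVP, gives this step a reaction energy of -41.5 kcal/mol. At ωB97M-V/def2-TZVP the median reaction energy for this step's class would be about -44 kcal/mol in place of -33.6 kcal/mol.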